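In `CN1[CH2:7][CH:2]=[C:6](C2OCCO2)[CH2:9]1>>Cn1[cH:7][cH:2][c:6](C2OCCO2)[cH:9]1.[H][H]`, H7-H9 has to form, and H7-C7 and C9-H9 have to break. H7 sits on C7 and H9 on C9, and these two carbons both stand next to the ring nitrogen, which carries the methyl group. C7-C2 rises to a double bond, C6-C9 rises to a double bond, and C2-C6 drops to a single bond. The two-oxygen ring on C6 takes no part in these changes.

As drawn, from left to right, this step is a loss of dihydrogen from a five-membered ring (a 1,4-elimination across the ring).

Where was the saddle point found? It and the minima on both sides were optimised at B3LYP-D3(BJ)/def2-SVP in gas phase, and every other level here is a single point on those geometries. What stays open is how high this saddle point stands, and how far that height differs from level to level. Also open is the energy between the two sides of the step. One convention first: barriers are counted from the reactant at its lowest located minimum; unless something else is named they are given in electronic energy, in the gas phase, at B3LYP-D3(BJ)/def2-SVP.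

What does leaving the geometry's own level do to the barrier? Take B3LYP/def2-SVP to begin with. In the calculation, in electronic energy in the gas phase, the change from B3LYP-D3(BJ)/def2-SVP to B3LYP/def2-SVP//B3LYP-D3(BJ)/def2-SVP moves the barrier, counted from the reactant at its lowest located minimum, by 0.8 kcal/mol, which counts as about the same. Now a different functional on the basis set already in use, PBE0-D3(BJ)/def2-SVP. As computed, in electronic energy in the gas phase, the change from B3LYP-D3(BJ)/def2-SVP to PBE0-D3(BJ)/def2-SVP//B3LYP-D3(BJ)/def2-SVP moves the barrier, counted from the reactant at its lowest located minimum, by 0.7 kcal/mol, which counts as about the same.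

What of the two levels that carry other basis sets as well? One of them comes next. The single point there shows that in electronic energy in the gas phase, the change from B3LYP-D3(BJ)/def2-SVP to M06-2X/6-31G(d)//B3LYP-D3(BJ)/def2-SVP raises the barrier, counted from the reactant at its lowest located minimum, by 5.0 kcal/mol. Then the last of the four is reached. Here the calculation finds that in electronic energy in the gas phase, the change from B3LYP-D3(BJ)/def2-SVP to ωB97X-D/6-311+G(d,p)//B3LYP-D3(BJ)/def2-SVP raises the barrier, counted from the reactant at its lowest located minimum, by 3.8 kcal/mol.

How high are the barriers themselves? The saddle point as optimised carries a 46.6 kcal/mol barrier in electronic energy above the reactant at its lowest located minimum at B3LYP-D3(BJ)/def2-SVP in the gas phase. Beside it, in the order just taken, stands a 47.5 kcal/mol barrier in electronic energy above the reactant at its lowest located minimum at B3LYP/def2-SVP//B3LYP-D3(BJ)/def2-SVP in the gas phase. The next single point gives a 45.9 kcal/mol barrier in electronic energy above the reactant at its lowest located minimum at PBE0-D3(BJ)/def2-SVP//B3LYP-D3(BJ)/def2-SVP in the gas phase. The third brings a 51.7 kcal/mol barrier in electronic energy above the reactant at its lowest located minimum at M06-2X/6-31G(d)//B3LYP-D3(BJ)/def2-SVP in the gas phase. The fourth yields a 50.5 kcal/mol barrier in electronic energy above the reactant at its lowest located minimum at ωB97X-D/6-311+G(d,p)//B3LYP-D3(BJ)/def2-SVP in the gas phase.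

What lies between the two sides of the step? The separate molecules are `CN1CC=C(C2OCCO2)C1` on the left, `Cn1ccc(C2OCCO2)c1` and `[H][H]` on the right. The calculation has a reaction energy in electronic energy between the separate, relaxed molecules of the two sides at B3LYP-D3(BJ)/def2-SVP in the gas phase that comes to 4.7 kcal/mol. Beside it stands a reaction energy in electronic energy between the separate, relaxed molecules of the two sides at B3LYP/def2-SVP//B3LYP-D3(BJ)/def2-SVP in the gas phase that comes to 3.1 kcal/mol. Next comes a reaction energy in electronic energy between the separate, relaxed molecules of the two sides at PBE0-D3(BJ)/def2-SVP//B3LYP-D3(BJ)/def2-SVP in the gas phase that comes to 7.6 kcal/mol. Then comes a reaction energy in electronic energy between the separate, relaxed molecules of the two sides at M06-2X/6-31G(d)//B3LYP-D3(BJ)/def2-SVP in the gas phase that comes to 7.4 kcal/mol. The fourth single point yields a reaction energy in electronic energy between the separate, relaxed molecules of the two sides at ωB97X-D/6-311+G(d,p)//B3LYP-D3(BJ)/def2-SVP in the gas phase that comes to 7.7 kcal/mol.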